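What happens to the barrier of this step between two kinds of calculation, and what do I allow for on a next step of its class?

Let us begin with the structures as drawn: `CCC[C:7]#[N+:2][S-:9].COC[CH:4]=[CH2:3]>>CCC[C:7]1=[N:2][S:9][CH2:3][C@@H:4]1COC`. The step drawn here, read from left to right, is a 1,3-dipolar cycloaddition of a nitrile sulfide to an alkene.

Look at the three-atom partner. Its chain runs C7, N2, S9, with a triple bond between C7 and N2. N2 bears the formal positive charge and S9, at the end of the chain, bears the formal negative charge. S9 carries no other group. C7 carries a propyl group, an unbranched chain of three carbons.

Now the alkene. Its double bond joins C3 and C4. C3 is a methylene end, with two hydrogens and no other group. C4 has one hydrogen and a methoxymethyl group: a methylene carbon joined to C4, then an ether oxygen, then a methyl group. Neither the ether oxygen nor the propyl group takes part in the bonds that change.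

The two ends of the three-atom chain meet the two alkene carbons, and two bonds form: C7-C4 and S9-C3. As drawn, the carbon with the propyl group joins the alkene carbon with the methoxymethyl group, and the sulfur joins the methylene end. In the same step, C7-N2 drops to a double bond and C4-C3 drops to a single bond.

The product is a five-membered ring with no formal charges. C7 bears the propyl group, C3 is a ring methylene bonded to S9, and C4 bears one hydrogen and the methoxymethyl group as a stereocentre.

The geometries come from B3LYP-D3(BJ)/def2-SVP; the barriers, electronic energies in the gas phase, count from the separated molecules. From B3LYP/def2-SVP to B3LYP-D3(BJ)/def2-SVP this step's barrier goes from 13.3 kcal/mol to 4.2 kcal/mol: by -9.1 kcal/mol. The class's own record, 453 steps computed alike: a median move of -9.6 kcal/mol, eight of ten from -11.5 kcal/mol to -7.5 kcal/mol: this step lies inside that span. What to allow for on a next step of this class computed alike: 2.1 kcal/mol around the barrier at B3LYP/def2-SVP with the class's median added, as in eight of ten or more of these steps. On this step itself 13.3 kcal/mol with the median added gives 3.7 kcal/mol, 0.5 kcal/mol from the 4.2 kcal/mol at B3LYP-D3(BJ)/def2-SVP: within that allowance.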